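The bonds to be made and broken can be read straight from the labels in `C[C:2](N)([CH:1]=O)[CH3:4]>>C[C:2](N)=[CH2:4].O=[CH2:1]`. C1-H4 forms, C4-H4 breaks, C2-C1 breaks and C2-C4 rises to a double bond. As a synthetic chemist I start with what sits on C2: an amino group, a methyl group, the aldehyde carbon C1 and a second methyl carbon, C4. H4 leaves C4 and ends up on C1, and C1 leaves C2 with its oxygen. One molecule goes in and two come out, `[CH2:4]=[C:2](C)N` and `C=O`. The amino group stays on C2 from start to finish.

At the saddle point, the reacting atoms C1, C2, C4 and H4 form a ring of four atoms. That saddle point and the minima on both sides of it were optimised at B3LYP-D3(BJ)/def2-SVP, and every other level here is a single point on those geometries. Before I trust a barrier from a paper, I ask some plain questions. How high is the barrier for this one saddle point? What does the dispersion term do to it? What does each level give for the energy between the two ends of the path?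

What follows is electronic energy at B3LYP-D3(BJ)/def2-SVP in the gas phase wherever nothing else is named, with each barrier counted from the minimum at the reactant end of the path. The dispersion term comes first. At B3LYP-D3(BJ)/def2-SVP, in electronic energy, the D3(BJ) dispersion term moves the barrier, counted from the minimum at the reactant end of the path, by 0.3 kcal/mol, which counts as about the same.

Now the barriers themselves, level by level. The step starts with a 75.4 kcal/mol barrier in electronic energy above the minimum at the reactant end of the path at B3LYP/def2-SVP//B3LYP-D3(BJ)/def2-SVP in the gas phase. Next comes a 75.8 kcal/mol barrier in electronic energy above the minimum at the reactant end of the path at B3LYP-D3(BJ)/def2-SVP in the gas phase. The third level, with its own functional and its own basis set, gives a 76.8 kcal/mol barrier in electronic energy above the minimum at the reactant end of the path at M06-2X/def2-TZVP//B3LYP-D3(BJ)/def2-SVP in the gas phase.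

Now the two ends of the path, in the same order of levels. Going from `CC(C)(N)C=O` to the two products, the step has a reaction energy in electronic energy between the minima at the two ends of the path at B3LYP/def2-SVP//B3LYP-D3(BJ)/def2-SVP in the gas phase that comes to 20.5 kcal/mol. Next comes a reaction energy in electronic energy between the minima at the two ends of the path at B3LYP-D3(BJ)/def2-SVP in the gas phase that comes to 21.3 kcal/mol. The third level gives a reaction energy in electronic energy between the minima at the two ends of the path at M06-2X/def2-TZVP//B3LYP-D3(BJ)/def2-SVP in the gas phase that comes to 23.1 kcal/mol.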